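At the reactant end of the path, before any bond has started to change, stand the two molecules of the reaction: `CC(C)(C)OC(=O)[CH:9]=[N+:4]=[N-:5].CS[CH:7]=[CH2:8]>>CS[C@@H:7]1[C@@H:9](C(=O)OC(C)(C)C)[N:4]=[N:5][CH2:8]1`. The step drawn here, read from left to right, is a 1,3-dipolar cycloaddition of a diazo compound to an alkene.

One partner, `CC(C)(C)OC(=O)[CH:9]=[N+:4]=[N-:5]`, is tert-butyl diazoacetate. Its diazo carbon, C9, carries one hydrogen and the carbonyl carbon of an ester group, whose single-bonded oxygen bears a tert-butyl group. C9 is double-bonded to N4, which has the formal positive charge, and N4 is drawn double-bonded to the terminal N5, which has the formal negative charge. The other partner, `CS[CH:7]=[CH2:8]`, is methyl vinyl sulfide. Its alkene joins C7 to C8. C7 carries one hydrogen and the sulfur atom of a methylthio group, while C8 is a methylene end, with two hydrogens and no substituent.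

Two bonds form between the partners. C9-C7 is a new bond, and it joins the carbon that bears the ester group to the carbon that bears the sulfur. N5-C8 is a new bond, and it joins the terminal nitrogen to the methylene end. Within the diazo partner, C9-N4 drops to a single bond. Within the alkene, C7-C8 drops to a single bond. N4-N5 is drawn as a double bond on both sides of the arrow, and the formal charges on N4 and N5 are absent from the product. No connection between atoms is severed anywhere in the drawing.

The product, `CS[C@@H:7]1[C@@H:9](C(=O)OC(C)(C)C)[N:4]=[N:5][CH2:8]1`, is a pyrazoline with a ring of five atoms, which run C7, C9, N4, N5, C8 and back to C7. The ester group stays on C9, now a ring carbon bonded to N4. The methylthio group stays on C7, now a ring carbon bonded to C9 and C8. The two substituted carbons are therefore neighbours in the ring, and the methylene carbon C8 stands between C7 and N5. C7 and C9 each keep one hydrogen and are drawn with a defined configuration. Neither the ester group nor the methylthio group has a bond of its own among those that change. At the saddle point the reacting atoms form a ring of five atoms, and the ester's carbonyl group is turned s-trans to the reacting C9-N4 double bond.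

Energies are electronic, at B3LYP-D3(BJ)/def2-SVP in the gas phase, counted from the complex of the two partners; how far a bond has come means the share made of its change in Wiberg bond order between the path's two ends. This step's barrier is 23.0 kcal/mol and its reaction energy -17.1 kcal/mol. At the saddle point C9-C7 measures 2.25 Å (bond order 0.35) and N5-C8 measures 2.12 Å (bond order 0.40). 38%: so far, on the mean, the two forming bonds have come at the saddle point; over 657 steps of the class, computed alike, the median is 34%, and the middle eight tenths run from 27% to 39%: this step lies at the upper edge of that span, within a point of its end. Halved at the median of their reaction energies, -23.3 kcal/mol, these steps show a median of 32% at the saddle points of the more downhill half and of 37% in the other half: in this class the bonds have come less far at the saddle points of the more downhill steps; this step is of the less downhill half. Beside two other classes computed alike, from the most downhill on, each with its median reaction energy and the median of how far the bonds have come at its saddle points: a Diels-Alder reaction, 3,848 steps: -34.9 kcal/mol, 35%; this step's class, 657 steps: -23.3 kcal/mol, 34%; a loss of carbon dioxide from a 1,3,4-oxathiazol-2-one to a nitrile sulfide, 44 steps: +8.6 kcal/mol, 62%. Eight of ten or more of the steps of this step's class keep within 7 points of its median; allow for as much on a next step of the class; less far the more downhill that next step is. For steps of this kind the more reliable ωB97M-V/def2-TZVP puts the reaction energy about 8 kcal/mol lower than B3LYP-D3(BJ)/def2-SVP does, which would make it about -25 kcal/mol for this step. At ωB97M-V/def2-TZVP the median reaction energy for this step's class would be about -31 kcal/mol in place of -23.3 kcal/mol. At ωB97M-V/def2-TZVP the median reaction energy for the loss of carbon dioxide from a 1,3,4-oxathiazol-2-one to a nitrile sulfide would be about +18 kcal/mol in place of +8.6 kcal/mol.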